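The bonds to be made and broken can be read by their atom labels from the reaction as drawn: `C[S@:7](=[O:4])[C@@:8](C)(c1ccc(F)cc1)[CH3:1]>>C[S:7][OH:4].C[C:8](c1ccc(F)cc1)=[CH2:1]`. The step drawn here, read from left to right, is a sulfoxide syn elimination. H1 passes from C1 to O4, making H1-O4 the new bond on the product side, while H1-C1 is gone. C8-S7 is also gone, and S7 and C8 stand in separate molecules on the product side. C1-C8 rises to a double bond. The sulfur-oxygen bond, drawn double in the reactant, is drawn single in the product that holds it. The reactant `C[S@](=O)C(C)(C)c1ccc(F)cc1` is one molecule, a sulfoxide. Its sulfur S7 carries O4, a methyl group and C8, and is drawn with a defined configuration. C8 bears a para-fluorophenyl group, an unlabelled methyl group and C1, a methyl carbon that holds H1. Two molecules stand on the product side. One is `C[S:7][OH:4]`, a sulfenic acid, in which S7 carries a methyl group and O4 is a hydroxyl oxygen. The other is `[CH2:1]=[C:8](C)c1ccc(F)cc1`, an alkene in which C8 bears the para-fluorophenyl group and the methyl group, and C1 is the methylene end. The energies are electronic, in the gas phase; only the level of the energy changes: the geometries are those of B3LYP-D3(BJ)/def2-SVP; by reaction energy is meant the difference between the separate, relaxed molecules of the two sides. At B3LYP-D3(BJ)/def2-SVP this step's reaction energy is 12.7 kcal/mol; at B3LYP-D3(BJ)/def2-TZVP it is 17.2 kcal/mol: a shift of +4.5 kcal/mol. Among the 87 steps counted for this class, the shift has a median of +5.3 kcal/mol, eight of ten from +2.9 kcal/mol to +6.2 kcal/mol; among those counted, this step lies inside that span. As to a further step of the class, add 5.3 kcal/mol to the value at B3LYP-D3(BJ)/def2-SVP, and the result estimates its reaction energy at B3LYP-D3(BJ)/def2-TZVP, with a margin of 2.4 kcal/mol (how far the span above reaches from its median); that margin is on the change of level alone. Worked on this step, 12.7 kcal/mol plus 5.3 kcal/mol makes 18.0 kcal/mol, against 17.2 kcal/mol at B3LYP-D3(BJ)/def2-TZVP, 0.8 kcal/mol away, inside the margin.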